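Two bonds have to be made in `c1ccc([C:1]#[N+:2][S-:7])cc1.CC(C)C[C:6]#[CH:5]>>CC(C)C[c:6]1[c:1](-c2ccccc2)[n:2][s:7][cH:5]1`: C1-C6 and S7-C5. Nothing has to break outright. C1-N2 and C6-C5 are drawn as triple bonds on the left and as ring bonds on the right. N2 stays bonded to S7, C1 keeps its phenyl group, C6 its branched alkyl chain and C5 its hydrogen, and a ring closes through C1, N2, S7, C5 and C6.

The step drawn here, read from left to right, is a 1,3-dipolar cycloaddition of a nitrile sulfide to an alkyne.

What has to be known before anyone quotes a barrier for this step? Where the structures come from, to begin with: the saddle point and the minima on both sides were optimised at B3LYP-D3(BJ)/def2-SVP, and every other level named here is a single point on those structures. How high does the saddle point stand, and how far does that number depend on the level? The setting, unless another is named: electronic energy, B3LYP-D3(BJ)/def2-SVP, the gas phase, with a barrier measured from the separated molecules.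

For the level of the structures themselves, the calculation gives a barrier of 8.4 kcal/mol above the separated molecules, in electronic energy at B3LYP-D3(BJ)/def2-SVP in the gas phase. A sceptic asks next what other levels make of this same saddle point. One single point brings a barrier of 14.7 kcal/mol above the separated molecules, in electronic energy at M06-2X/def2-TZVP//B3LYP-D3(BJ)/def2-SVP in the gas phase. A second yields a barrier of 12.1 kcal/mol above the separated molecules, in electronic energy at ωB97M-V/def2-TZVP//B3LYP-D3(BJ)/def2-SVP in the gas phase. A third has a barrier of 11.4 kcal/mol above the separated molecules, in electronic energy at ωB97X-D/def2-SVP//B3LYP-D3(BJ)/def2-SVP in the gas phase. The fourth brings a barrier of 12.9 kcal/mol above the separated molecules, in electronic energy at ωB97X-D/6-311+G(d,p)//B3LYP-D3(BJ)/def2-SVP in the gas phase.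

What of the two ends of the path, the separate partners and the finished ring? The step has a -77.2 kcal/mol reaction energy between the separate, relaxed molecules of the two sides, in electronic energy at B3LYP-D3(BJ)/def2-SVP in the gas phase. The first single point brings a -76.7 kcal/mol reaction energy between the separate, relaxed molecules of the two sides, in electronic energy at M06-2X/def2-TZVP//B3LYP-D3(BJ)/def2-SVP in the gas phase. The second yields a -84.2 kcal/mol reaction energy between the separate, relaxed molecules of the two sides, in electronic energy at ωB97M-V/def2-TZVP//B3LYP-D3(BJ)/def2-SVP in the gas phase. The third has a -84.5 kcal/mol reaction energy between the separate, relaxed molecules of the two sides, in electronic energy at ωB97X-D/def2-SVP//B3LYP-D3(BJ)/def2-SVP in the gas phase. The fourth brings a -80.6 kcal/mol reaction energy between the separate, relaxed molecules of the two sides, in electronic energy at ωB97X-D/6-311+G(d,p)//B3LYP-D3(BJ)/def2-SVP in the gas phase.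

How large is each difference from the level at which the structures were optimised? In electronic energy in the gas phase, the change from B3LYP-D3(BJ)/def2-SVP to M06-2X/def2-TZVP//B3LYP-D3(BJ)/def2-SVP raises the barrier, counted from the separated molecules, by 6.3 kcal/mol. For the second single point, in electronic energy in the gas phase, the change from B3LYP-D3(BJ)/def2-SVP to ωB97M-V/def2-TZVP//B3LYP-D3(BJ)/def2-SVP raises the barrier, counted from the separated molecules, by 3.7 kcal/mol. For the third, in electronic energy in the gas phase, the change from B3LYP-D3(BJ)/def2-SVP to ωB97X-D/def2-SVP//B3LYP-D3(BJ)/def2-SVP raises the barrier, counted from the separated molecules, by 3.0 kcal/mol. And for the fourth, in electronic energy in the gas phase, the change from B3LYP-D3(BJ)/def2-SVP to ωB97X-D/6-311+G(d,p)//B3LYP-D3(BJ)/def2-SVP raises the barrier, counted from the separated molecules, by 4.5 kcal/mol.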